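What can I read off this step from its structures, and what margin do I keep on a further step of its class?

Start with the groups at the reacting atoms, as the drawing has them: `[Cl:6][C:3][Cl:4].C[Si](C)(C)CC[C:7]#[CH:1]>>C[Si](C)(C)CC[C:7]1=[CH:1][C@:3]1([Cl:6])[Cl:4]`. The step drawn here, read from left to right, is an addition of a singlet carbene to an alkyne (a cyclopropene forms).

On the left stand two molecules. The carbene `[Cl:6][C:3][Cl:4]` is a single carbon, C3, with two chlorine atoms, Cl4 and Cl6, as its only neighbours. The alkyne `C[Si](C)(C)CC[C:7]#[CH:1]` has its triple bond between C1 and C7. C1 stands at the end of the chain and bears one hydrogen. C7 bears a chain of two methylene groups, and the second methylene carbon is bonded to a silicon atom with three methyl groups on it.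

On the right stands one molecule, `C[Si](C)(C)CC[C:7]1=[CH:1][C@:3]1([Cl:6])[Cl:4]`. It holds a three-membered ring. C1, C3 and C7 are its ring atoms. Two bonds form, both at C3. C3-C1 forms on one side of that carbon, and C3-C7 forms on the other. C1-C7 drops to a double bond. No bond breaks as drawn. C3 now has four neighbours: Cl4, Cl6, C1 and C7.

The geometries come from B3LYP-D3(BJ)/def2-SVP and stay the same at both levels; by reaction energy is meant the difference between the separate, relaxed molecules of the two sides; electronic energies in the gas phase are used throughout. From M06-2X/def2-TZVP to ωB97M-V/def2-TZVP this step's reaction energy goes from -70.1 kcal/mol to -67.5 kcal/mol, a shift of +2.6 kcal/mol. Over 239 counted steps of this class, the shift has its median at +2.7 kcal/mol; +1.9 kcal/mol to +3.4 kcal/mol holds eight of ten; this step, one of those counted, lies inside that span. Given a further step of the class, the class's rule gives that step's reaction energy at ωB97M-V/def2-TZVP as the one at M06-2X/def2-TZVP plus 2.7 kcal/mol, usually to within 0.8 kcal/mol (how far that span reaches from its median); such a margin covers the move from one level to the other and says nothing of the error left at the second. This step by the rule: -70.1 kcal/mol plus 2.7 kcal/mol comes to -67.4 kcal/mol, where ωB97M-V/def2-TZVP gives -67.5 kcal/mol, a gap of 0.1 kcal/mol, inside the margin.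

How often such an estimate holds was counted on some computed cases of the class; for further cases it may hold less often.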